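`c1cccc(c1NC(=O)C[S:1][c:6]1nn[n:8][n:2]1-[c:9]1[cH:5]ccc([c:3]1[CH3:4])Cl)[N+](=O)[O-]`

A: This has a five-membered tetrazole ring and a six-membered benzene ring, joined by a single bond from N2 to C9: `c1cccc(c1NC(=O)C[S:1][c:6]1nn[n:8][n:2]1-[c:9]1[cH:5]ccc([c:3]1[CH3:4])Cl)[N+](=O)[O-]`.

B: S1 on C6 leads through a methylene group to an amide, whose nitrogen carries a nitrophenyl ring. The moving part is N2-C9.

A: No bond forms or breaks: this is a rotation around the bond that joins two aromatic rings, through the plane.

B: Of the four atoms beside the axis, C6 bears a sulfur substituent, N8 is bare, C3 bears a methyl group and C5 bears a hydrogen.

A: Where do the numbers come from?

B: A neural network potential named OrbMol v2 yielded geometries and energies.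

A: The forecaster began by picturing the rings almost perpendicular, with the methyl group and S1 on opposite faces, as the electron-poor tetrazole gained little from conjugation with the aryl ring. The forecaster stopped the twist a little short of a right angle, allowing for weak contacts of the methyl hydrogens with N8 and of H5 with S1. The forecaster noted that the neighbouring chlorine kept the methyl group from leaning away. The forecaster judged this passage the easier one, as it paired large with small, and saw the outward splay of the five-membered ring helping. The forecaster still rated S1 against H5 the worse clash, given the size of sulfur and the length of its bond, with the methyl group against N8 adding a moderate repulsion. The forecaster counted in-plane bending at C9 and C6, weak attraction and recovered conjugation as partial relief, and then committed to a barrier.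

B: What did the calculation find at the saddle point?

A: At the transition state C6 faces C5 and N8 faces C3.

B: And the other passage?

A: A second flat form, C6 beside C3, was left out.

B: And the geometry along the path?

A: The twist of one ring against the other goes from about 65° in the form it leaves to 0° in the transition state and to about 65° in the form it reaches. The forecast of 78° for the twist at the start was about 13° too wide. Where C6 passes C5, S1···H5 closes to 2.27 Å in the transition structure. At the saddle point, where N8 meets C3, N8···H4 is down to 2.44 Å. At the transition state N2-C9 comes to 1.44 Å; it is 1.43 Å in the form it leaves and 1.43 Å in the form it reaches. The angle N2-C9-C5 moves from 118° in the form it leaves to 117° at the transition state and to 118° in the form it reaches.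

B: And the energies?

A: Barriers start from the first minimum, as gas-phase electronic energy, if nothing else is said.

B: The path takes a climb of 11.2 kcal/mol in electronic energy to the saddle point, along with a barrier of 12.2 kcal/mol in free energy at 298 K, low modes after Grimme.

A: The path started from a single starting conformer.

B: The guess for the barrier in electronic energy, 8.0 kcal/mol, came out 3.2 kcal/mol too low.

A: The potential stands in for ωB97M-V in def2-TZVPD.

B: Where does the step end?

A: The second minimum sits 1.0 kcal/mol above the first in electronic energy. That leaves 10.2 kcal/mol in electronic energy for the reverse step. The free energy of the step at 298 K comes to 0.6 kcal/mol.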